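Which bonds have to be made and which broken in `Br[c:1]1o[cH:7][cH:8][cH:5]1.O=C1C=CC(=O)[CH:9]=[C:2]1Cl>>O=C1C=CC(=O)[C@H:9]2[C@@H:7]3O[C@@:1](Br)([CH:5]=[CH:8]3)[C@@:2]12Cl`? C1-C2 forms and C7-C9 forms. No bond comes apart as drawn. C1-C5 drops to a single bond, C8-C7 drops to a single bond, C2-C9 drops to a single bond, and C5-C8 rises to a double bond. The bromine stays on C1, the chlorine stays on C2, and the oxygen stays bonded to both C1 and C7.

As drawn, from left to right, this step is a Diels-Alder reaction.

What has to be known before any energy can be read? Where the structures came from. The saddle point and the minima on both sides were optimised at B3LYP-D3(BJ)/def2-SVP in the gas phase. At that saddle point the reacting atoms form a ring of six atoms, and the transition state is endo. Every other level named below is a single point on those geometries.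

Three questions stay open. How high is the barrier? Do the products end beneath the separated molecules in energy? How far does each number differ from level to level?

Energies are given in electronic energy at B3LYP-D3(BJ)/def2-SVP in the gas phase and a barrier is counted from the separated molecules, unless something else is named. For the climb, the calculation arrives at a 13.8 kcal/mol barrier in electronic energy above the separated molecules at B3LYP-D3(BJ)/def2-SVP in the gas phase. For the two sides of the step it has a reaction energy of -4.8 kcal/mol in electronic energy between the separate, relaxed molecules of the two sides at B3LYP-D3(BJ)/def2-SVP in the gas phase.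

Does a second level leave those two numbers as they stand? Each further level has to be asked the same three things: what barrier, what reaction energy, and what shift. Take first the levels that share the basis set of that level, one functional after another.

The first to ask is B3LYP/def2-SVP. Its single points bring a 27.4 kcal/mol barrier in electronic energy above the separated molecules at B3LYP/def2-SVP//B3LYP-D3(BJ)/def2-SVP in the gas phase. Set against B3LYP-D3(BJ)/def2-SVP, B3LYP/def2-SVP//B3LYP-D3(BJ)/def2-SVP raises the barrier, counted from the separated molecules, by 13.6 kcal/mol; both barriers are in electronic energy in the gas phase. The two sides of the step stand at a reaction energy of 8.1 kcal/mol in electronic energy between the separate, relaxed molecules of the two sides at B3LYP/def2-SVP//B3LYP-D3(BJ)/def2-SVP in the gas phase.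

What does PBE0-D3(BJ)/def2-SVP make of the same structures? The calculation returns a 9.7 kcal/mol barrier in electronic energy above the separated molecules at PBE0-D3(BJ)/def2-SVP//B3LYP-D3(BJ)/def2-SVP in the gas phase, with a reaction energy of -13.1 kcal/mol in electronic energy between the separate, relaxed molecules of the two sides at PBE0-D3(BJ)/def2-SVP//B3LYP-D3(BJ)/def2-SVP in the gas phase. Set against B3LYP-D3(BJ)/def2-SVP, PBE0-D3(BJ)/def2-SVP//B3LYP-D3(BJ)/def2-SVP lowers the barrier, counted from the separated molecules, by 4.1 kcal/mol; both barriers are in electronic energy in the gas phase.

And ωB97X-D/def2-SVP? Here the climb comes to a 16.8 kcal/mol barrier in electronic energy above the separated molecules at ωB97X-D/def2-SVP//B3LYP-D3(BJ)/def2-SVP in the gas phase, beside a reaction energy of -10.0 kcal/mol in electronic energy between the separate, relaxed molecules of the two sides at ωB97X-D/def2-SVP//B3LYP-D3(BJ)/def2-SVP in the gas phase. Set against B3LYP-D3(BJ)/def2-SVP, ωB97X-D/def2-SVP//B3LYP-D3(BJ)/def2-SVP raises the barrier, counted from the separated molecules, by 3.0 kcal/mol; both barriers are in electronic energy in the gas phase.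

One level remains, and it carries another basis set: M06-2X/6-31G(d). On the same geometries it yields a 15.3 kcal/mol barrier in electronic energy above the separated molecules at M06-2X/6-31G(d)//B3LYP-D3(BJ)/def2-SVP in the gas phase, and for the two sides a reaction energy of -10.1 kcal/mol in electronic energy between the separate, relaxed molecules of the two sides at M06-2X/6-31G(d)//B3LYP-D3(BJ)/def2-SVP in the gas phase. Set against B3LYP-D3(BJ)/def2-SVP, M06-2X/6-31G(d)//B3LYP-D3(BJ)/def2-SVP raises the barrier, counted from the separated molecules, by 1.5 kcal/mol; both barriers are in electronic energy in the gas phase.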